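Reading the drawing before anything else: `c1ccccc1CC[C@@]1(c2ccccc2)OC(O)=C(Sc2cc(c(OC[CH:1]=[CH2:7])[c:2]c2C(C)(C)C)C)C(=O)C1>>C1(C[C@@](c2ccccc2)(CCc2ccccc2)OC(=C1Sc1cc(C)c2[c:2](c1C(C)(C)C)[CH2:7][CH:1]CO2)O)=O`. C2 is the aryl radical carbon. One ring neighbour of C2 carries the tert-butyl group, and the other carries the oxygen of the allyloxy group. That oxygen holds a methylene, which is joined to C1, the inner alkene carbon. C7 is the terminal methylene of the same alkene. Further round the aromatic ring, the sulfur substituent sits next to the tert-butyl carbon, and a methyl group sits next to the oxygen-bearing carbon.

Bonds to track: C7-C2 forms, and C7-C1 drops to a single bond. The new ring runs through C2, the oxygen-bearing ring carbon, the oxygen, the methylene, C1 and C7. In the product, the radical sits on C1.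

The drawing shows an attack of an aryl radical on an allyl group that closes a six-membered ring.

Open questions for me: how close are C7 and C2 in the transition structure, and how much has C7-C1 stretched there compared with the alkene in the reactant? The computation returns a C7-C2 distance of 2.24 Å at the saddle, next to C7-C1 at 1.35 Å at the saddle point. For comparison, the alkene bond shows a C7-C1 distance of 1.32 Å in the path's first minimum. On the other side, the optimised structure shows C7-C2 of length 1.53 Å at the product end of the path, beside C7-C1 at 1.49 Å at the path's product end.

Now the energies: how high is the climb, and where does the step land? For these numbers, counting starts at the minimum at the start of the path, in gas-phase free energy (low modes after Grimme, at 298 K and 1 atm). The neural network potential OrbMol v2 produced the energies and geometries. The climb comes out as a barrier that comes to 14.0 kcal/mol. For the whole step, the computation shows a reaction energy that comes to -18.3 kcal/mol between the minima at either end. A single starting conformer stands behind the barrier. The potential imitates ωB97M-V in def2-TZVPD.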